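`[H]/N=[C:9](\C)[N@H+:8](C)[CH-:2]C.[CH4:7]`

C2-H7 and C7-C9 have to form, H7-C7 and N8-C9 have to break. That makes two bonds made and two lost, all in the same step. The labelled reaction is `[H]/N=[C:9](\C)[N@H+:8](C)[CH-:2]C.[CH4:7]>>C[C:9](=N)[CH3:7].C[CH2:2][NH:8]C`.

Reading the left side, `[H]/N=[C:9](\C)[N@H+:8](C)[CH-:2]C`: C9 carries a methyl group, N8, and a doubly bonded nitrogen with its own hydrogen. N8 has a formal plus charge, a hydrogen, a methyl group and C2. C2 has a formal minus charge, a hydrogen and a methyl group. The partner is `[CH4:7]`, plain methane, with H7 on C7. On the right side, C7 is bonded to C9 in `C[C:9]([CH3:7])=N`, where C9 now has two methyl groups and keeps its double bond to nitrogen. The former H7 is bonded to C2 in `C[CH2:2][NH:8]C`, and N8 is a neutral amine nitrogen that has kept its hydrogen.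

Note for later: the saddle point and the minima on both sides were optimised at B3LYP-D3(BJ)/def2-SVP, in the gas phase. Every other level here is a single point on those structures. Open questions: how high is the barrier at the optimisation level? How far does that number differ at each single-point level? And what does each level give for the reaction energy?

Convention for these notes: barriers are counted from the separated molecules; unless something else is named they are given in electronic energy, in the gas phase, at B3LYP-D3(BJ)/def2-SVP. The climb to the saddle point comes out as a 22.3 kcal/mol barrier in electronic energy above the separated molecules at B3LYP-D3(BJ)/def2-SVP in the gas phase. For the whole step, the calculation has a reaction energy in electronic energy between the separate, relaxed molecules of the two sides at B3LYP-D3(BJ)/def2-SVP in the gas phase that comes to -58.7 kcal/mol.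

Now the single points, one level at a time, opening with the one that keeps the basis set of the optimisation level. This single point gives a 27.3 kcal/mol barrier in electronic energy above the separated molecules at B3LYP/def2-SVP//B3LYP-D3(BJ)/def2-SVP in the gas phase. The whole step comes to a reaction energy in electronic energy between the separate, relaxed molecules of the two sides at B3LYP/def2-SVP//B3LYP-D3(BJ)/def2-SVP in the gas phase that comes to -62.3 kcal/mol. Now the shift for this level. Going from B3LYP-D3(BJ)/def2-SVP to B3LYP/def2-SVP//B3LYP-D3(BJ)/def2-SVP, in electronic energy in the gas phase, raises the barrier, counted from the separated molecules, by 5.0 kcal/mol.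

Next is M06-2X/def2-TZVP, a different functional on a different basis set. Here the calculation has a 25.7 kcal/mol barrier in electronic energy above the separated molecules at M06-2X/def2-TZVP//B3LYP-D3(BJ)/def2-SVP in the gas phase. For the whole step there is a reaction energy in electronic energy between the separate, relaxed molecules of the two sides at M06-2X/def2-TZVP//B3LYP-D3(BJ)/def2-SVP in the gas phase that comes to -59.9 kcal/mol. Again the shift. Going from B3LYP-D3(BJ)/def2-SVP to M06-2X/def2-TZVP//B3LYP-D3(BJ)/def2-SVP, in electronic energy in the gas phase, raises the barrier, counted from the separated molecules, by 3.4 kcal/mol.

The last one to go through has the basis set of the level just before and another functional. This single point gives a 26.1 kcal/mol barrier in electronic energy above the separated molecules at ωB97M-V/def2-TZVP//B3LYP-D3(BJ)/def2-SVP in the gas phase. The whole step comes to a reaction energy in electronic energy between the separate, relaxed molecules of the two sides at ωB97M-V/def2-TZVP//B3LYP-D3(BJ)/def2-SVP in the gas phase that comes to -60.1 kcal/mol. And the shift for this level. Going from B3LYP-D3(BJ)/def2-SVP to ωB97M-V/def2-TZVP//B3LYP-D3(BJ)/def2-SVP, in electronic energy in the gas phase, raises the barrier, counted from the separated molecules, by 3.8 kcal/mol.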